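`[Pd+:4]<-1([CH2:6][CH2:1]c2cc(cc3c2occ(c3=O)/C=C2/C(N(C(=S)S2)CC=C)=O)Cl)<-[P:2](C(C)C)(CC[P:5]1(C(C)C)C(C)C)C(C)C`

Both sides of the step keep the same organic frame: a chlorinated benzopyranone whose pyranone ring bears a methine link to a sulfur ring, and that sulfur ring carries a thione, a ring carbonyl and an allyl group on nitrogen. Both sides also keep P2 and P5 on Pd4, in one chelate ring. The step reads: `[Pd+:4]<-1([CH2:6][CH2:1]c2cc(cc3c2occ(c3=O)/C=C2/C(N(C(=S)S2)CC=C)=O)Cl)<-[P:2](C(C)C)(CC[P:5]1(C(C)C)C(C)C)C(C)C>>[PdH+:4]<-1<-2(<-[CH2:6]=[CH:1]1c1cc(cc3c1occ(c3=O)/C=C1\SC(N(C1=O)CC=C)=S)Cl)<-[P:5](C(C)C)(C(C)C)CC[P:2]2(C(C)C)C(C)C`. The step is a beta-hydride elimination at cationic palladium. Arrows in the drawing mark atoms through which ligands lend electrons to the metal, and neighbouring carbons with arrows are held side-on as one unit. The source of the structures and energies is the neural network potential OrbMol v2.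

Start with the metal. At the start Pd4 holds bis(diisopropylphosphino)ethane. The organic part reaches Pd4 through C6, a terminal methylene, and C6-C1 leads to C1, which holds H1 and the benzopyranone on its benzene ring. Which atoms take part? In the drawing Pd4-H1 forms while C1-H1 breaks; C1 joins Pd4 as part of the bound alkene. C6 stays a terminal methylene throughout, and C1 keeps the aryl group.

The drawing leaves three matters open. Does H1 already touch the metal before anything moves? It is not drawn, but at the start H1 and C1 are already held by Pd4, an agostic contact. What sits opposite the atoms that change on Pd4? On Pd4, C6 lies opposite P2 at the start and the former H1 opposite P5 at the end, and no rearranged form was computed. Does the cationic complex have a partner in the calculation? The system holds a single positive charge, and the counterion was left out.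

Now the shape at the three points, beginning with the moving hydrogen. C1-H1 passes from 1.19 Å before the step to 1.69 Å in the transition state, and Pd4-H1 is 1.59 Å at the saddle point and 1.57 Å after the step. Next come the carbons on the metal. Before the step Pd4-C1 is 2.35 Å, at the saddle point 2.28 Å, and before the step Pd4-C6 is 2.04 Å, at the transition state 2.16 Å, after the step 2.30 Å. Between those carbons, C6-C1 is 1.50 Å before the step, 1.41 Å at the saddle and 1.37 Å after the step. The chelate answers on the metal as well. Pd4-P2 is 2.35 Å before the step, 2.29 Å in the transition structure and 2.24 Å after the step, and Pd4-P5 measures 2.34 Å at the saddle point, against 2.25 Å before the step and 2.37 Å after the step.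

Then the energies. OrbMol v2 imitates ωB97M-V/def2-TZVPD; a small network taught at this level on like steps corrected its electronic energies. Zero-point energy is missing from the electronic energies, and a hydrogen moves in this step. Energies are gas-phase electronic energy, measured from the starting minimum. The forward direction has a barrier that comes to 5.1 kcal/mol. A single starting conformer lies behind the barrier. The end lies 2.4 kcal/mol above the start. In one direction, forward or back, the barrier is near the error of the method. This is a single step of the cycle, from a complex taken as formed.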